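`COC(=O)[C:1](C#N)=[N+:2]=[N-:9].CN(C)C(=O)[C:6]#[N:8]`

C1-C6 and N9-N8 are the two bonds that have to be made in `COC(=O)[C:1](C#N)=[N+:2]=[N-:9].CN(C)C(=O)[C:6]#[N:8]>>COC(=O)[C@:1]1(C#N)[N:2]=[N:9][N:8]=[C:6]1C(=O)N(C)C`, and no pair of atoms bonded on the left is left unbonded on the right.

The step drawn here, read from left to right, is a 1,3-dipolar cycloaddition of a diazo compound to a nitrile.

What are the two molecules on the left? The first is the diazo compound `COC(=O)[C:1](C#N)=[N+:2]=[N-:9]`. Its carbon C1 is double-bonded to N2, and N2 is double-bonded to the terminal nitrogen N9, with a formal positive charge on N2 and a formal negative charge on N9. The second is the nitrile `CN(C)C(=O)[C:6]#[N:8]`, in which C6 is triply bonded to N8.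

What sits at the reacting atoms? C1 carries a methyl ester group and a cyano group. C6 carries a dimethylamide group, attached through its carbonyl carbon. N8 and N9 carry no substituent.

What do the new bonds join? C1-C6 forms between the diazo carbon and the nitrile carbon. N9-N8 forms between the terminal nitrogen of the diazo compound and the nitrile nitrogen.

What stands on the right? There is one molecule, `COC(=O)[C@:1]1(C#N)[N:2]=[N:9][N:8]=[C:6]1C(=O)N(C)C`, with a ring of five atoms: C1, N2, N9, N8 and C6 in that order. The ring holds two carbons and three adjacent nitrogens, and no atom of the molecule has a formal charge. C1 has four neighbours, and it is drawn as a stereocentre with one defined configuration.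

What has become of the multiple bonds? C1-N2 drops to a single bond. C6-N8, a triple bond on the left, is a double bond on the right.

All energies are electronic energies in the gas phase; one set of geometries, optimised at B3LYP-D3(BJ)/def2-SVP, serves both levels; by reaction energy is meant the difference between the separate, relaxed molecules of the two sides.

For this step the calculation gives a reaction energy of 1.3 kcal/mol at B3LYP-D3(BJ)/def2-SVP and of 7.1 kcal/mol at B3LYP-D3(BJ)/def2-TZVP; the shift is +5.8 kcal/mol.

Over 63 counted steps of this class, shifts run from +3.6 kcal/mol to +6.5 kcal/mol in eight cases of ten, with a median of +4.6 kcal/mol; this step is among those counted and lies inside that span.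

On a further step of the class, add 4.6 kcal/mol to the value at B3LYP-D3(BJ)/def2-SVP, and the result estimates its reaction energy at B3LYP-D3(BJ)/def2-TZVP, give or take 1.9 kcal/mol (how far the span above reaches from its median); it is the shift's spread that the margin measures: how near either level comes to the true value is another matter.

This step by the rule: 1.3 kcal/mol plus 4.6 kcal/mol comes to 5.9 kcal/mol, where B3LYP-D3(BJ)/def2-TZVP gives 7.1 kcal/mol; 1.2 kcal/mol apart, inside the margin. This step's reaction energy is better taken from ωB97M-V/def2-TZVP, which on the same geometries gives -1.1 kcal/mol.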